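How does this ring give up its carbon dioxide, and how high is the climb on the way?

Let us begin at the reactant end of the path, where the ring is whole, and read the structures. The step is `C[C@@H:1]1[CH:2]=[C:5](c2ccc([N+](=O)[O-])cc2)[CH2:8][O:9][C:7]1=O>>C/[CH:1]=[CH:2]/[C:5](c1ccc([N+](=O)[O-])cc1)=[CH2:8].O=[C:7]=[O:9]`.

On the left stands a six-membered ring holding one oxygen atom. Walk round it. C1 carries the methyl group and is joined to C2. C2 is double-bonded to C5. C5 carries a phenyl ring with a nitro group and is joined to the methylene carbon C8. C8 is joined to the ring oxygen O9, O9 is joined to the carbonyl carbon C7, and C7 is joined to C1.

On the right the chain runs C8, C5, C2, C1: C8 and C5 are double-bonded, C2 and C1 are double-bonded, and the methyl group stays on C1. C7 and O9 leave as a unit with the carbonyl oxygen, as carbon dioxide.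

Setting the two sides against each other gives the changes. C1-C7 breaks and C8-O9 breaks. C1-C2 rises to a double bond, C5-C8 rises to a double bond, and O9-C7 rises to a double bond. C2-C5 drops to a single bond.

The step drawn here, read from left to right, is a retro-hetero-Diels-Alder loss of carbon dioxide from a 3,6-dihydro-2-pyranone to a diene.

Three things are open. Where on the path does the transition state lie? How high is it? Do C1-C7 and C8-O9 change together, or one after the other?

We need two yardsticks to follow this. For the energies, energies are given in electronic energy at B3LYP-D3(BJ)/def2-SVP in the gas phase, unless something else is named, and a barrier is counted from the minimum at the reactant end of the path. For the bonds, the bond orders are of Wiberg's kind, in the IAO basis.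

We watch the two bonds that are lost, C1-C7 and C8-O9, all along the path. In the calculation, 3% into the stretch of the path in which the bonds change, the electronic energy at B3LYP-D3(BJ)/def2-SVP in the gas phase stands at 12.1 kcal/mol above the minimum at the reactant end of the path; C1-C7 is 1.55 Å long (bond order 0.91), C8-O9 is 1.60 Å long (0.85).

Now to the top of the climb. Where does it lie? The transition state comes at 50% of the stretch of the path in which the bonds change, and judged by how far the bond changes have come, the transition state is central.

Look at the same two bonds there, the one at the carbonyl carbon and the one at the methylene carbon. 50% into the stretch of the path in which the bonds change, the electronic energy at B3LYP-D3(BJ)/def2-SVP in the gas phase stands at 39.7 kcal/mol above the minimum at the reactant end of the path; C1-C7 is 1.85 Å long (bond order 0.54), C8-O9 is 2.09 Å long (0.33).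

How high is that top? The calculation gives the step a barrier of 39.7 kcal/mol in electronic energy above the minimum at the reactant end of the path at B3LYP-D3(BJ)/def2-SVP in the gas phase. Beside it stands a barrier of 45.1 kcal/mol in electronic energy above the minimum at the reactant end of the path at ωB97M-V/def2-TZVP//B3LYP-D3(BJ)/def2-SVP in the gas phase.

Which of the two lost bonds has come further at that point? At the transition state, C8-O9 is further along than C1-C7. Along the stretch, C8-O9 reaches half of its change at 41% of the stretch of the path in which the bonds change, and C1-C7 reaches half of its change at 54% of that stretch.

Does the path pause at an intermediate anywhere on the way? The path has a single stage.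

Then look once more at the two links between the carbon dioxide unit and the diene carbons, C1-C7 and C8-O9. 96% into the stretch of the path in which the bonds change, the electronic energy at B3LYP-D3(BJ)/def2-SVP in the gas phase stands at 18.0 kcal/mol above the minimum at the reactant end of the path; C1-C7 is 2.37 Å long (bond order 0.08), C8-O9 is 2.40 Å long (0.03). At 96% of that stretch the path is not yet at its end: the energy there lies 20.4 kcal/mol above the minimum at the product end of the path. The step has a reaction energy in electronic energy between the minima at the two ends of the path at B3LYP-D3(BJ)/def2-SVP in the gas phase that comes to -2.4 kcal/mol.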